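Two drawings, to be checked atom by atom: `N[C:9](N)=[C:6](O)[CH:7]=O>>N[C:9]1(N)[C:7](=O)[C@@H:6]1O` is the first reaction and `C[C:3]1=[CH:2]N[CH:11]=[N:10]C1>>C[C:3]12C[N:10]1[CH:11]1N[CH:2]12` is the second reaction. What gap separates the barrier of the hydrogen shift that closes a three-membered ketone ring from that of the double ring closure that turns a six-membered ring with two nitrogens into three fused rings, counted in electronic energy and counted in free energy?

Begin with what the left side of the first drawing actually contains. It is an open chain of three carbons, with no ring anywhere. C9 at one end carries two amino groups and is double-bonded to C6. C6, the middle carbon, carries a hydroxyl group and is singly bonded to C7. C7 at the other end is an aldehyde carbon: it holds a doubly bonded oxygen and the hydrogen H7. Count the hydrogens: four on the two amino groups, one on the hydroxyl group, and H7 itself, six in all. Check the product, and all six are still there.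

Now the right side. The three carbons have become a ring of three atoms, C6, C7 and C9. C9 still carries both amino groups, C7 still carries its oxygen, now in a ketone, and C6 still carries its hydroxyl group. What has moved is H7: it sits on C6 in the product, a carbon that bore no hydrogen at the start. Each change can be verified against the drawing. C7-H7 breaks. C6-H7 forms. C9-C7 forms, and that new bond closes the ring. C6-C9 drops to a single bond. Two bonds form, one breaks, and one drops in order. C6 and C9 each end with four single bonds, and the carbon-oxygen double bond stays in place. The drawn product marks C6 as a stereocentre, with the hydroxyl group, the former H7, C7 and C9 as its four different neighbours. Nothing leaves the molecule: the atoms on the left are the atoms on the right.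

The second drawing gets the same scrutiny. On its left stands a single ring of six atoms, four carbons and two nitrogens. Walk round it from C3, which carries a methyl group and is double-bonded to C2. C2 bears one hydrogen and is joined to a ring nitrogen that bears a hydrogen of its own. That nitrogen is joined to C11, which bears one hydrogen and is double-bonded to N10. N10 is joined to a methylene group, and the methylene closes the circuit back to C3. The hydrogens count up as three on the methyl group, two on the methylene, and one each on C2, C11 and the ring nitrogen: eight, and the product drawing has all eight in place.

The right side has three rings where the left has one. C11-C2 forms, and with the ring nitrogen between those two carbons the new bond closes a ring of three atoms. C3-N10 forms, and with the methylene between those two atoms the new bond closes another ring of three atoms. C3-C2 drops to a single bond. C11-N10 drops to a single bond. Two bonds form here as well, none breaks, and two drop in order. Between the two small rings lies a ring of four atoms, C3, C2, C11 and N10. Each small ring holds one nitrogen. C3 ends with four single bonds, to the methyl group, the methylene, C2 and N10. N10 ends with three, to the methylene, C11 and C3. The product has no double bond anywhere.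

Lay the two side by side and test what really matches. Each reaction has four named atoms. Each is neutral throughout, with no formal charge on any atom. Each starts with one carbon-carbon double bond and one double bond from carbon to a heteroatom, oxygen in the first reaction and nitrogen in the second reaction. Each builds at least one ring of three atoms. The differences are just as plain. The first starting molecule is an open chain and the second is a ring. One named atom of the first reaction is a hydrogen, while all four named atoms of the second reaction are heavy atoms. The first product keeps a carbonyl group, and the second product has none. The first molecule carries oxygen and two amino groups on its chain, whereas the second carries a methyl group on its ring and holds its nitrogens inside the ring. Those are several differences at once, and nothing in the drawings singles one out.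

Reading down the bonds that change in the two drawings, one finds that one or more of the bonds that form or break in the first reaction end at a hydrogen atom, in the second reaction none does; both start from one molecule and end as one; the two are paired because their electronic barriers lie within 5.0 kcal/mol, their heavy atoms within three, they share no molecule and are not of one class. The level is ωB97M-V/def2-TZVP on geometries from B3LYP-D3(BJ)/def2-SVP in the gas phase throughout; each barrier is counted from the minimum at the reactant end of the path. Temperature 298.15 K; zero-point and thermal terms from a frequency calculation at B3LYP-D3(BJ)/def2-SVP. The first reaction's barrier in kcal/mol: electronic energy 97.7; with zero-point energy 93.9; enthalpy 93.8; free energy (harmonic, 1 atm) 94.0; free energy (low modes after Grimme, 1 M) 93.9. From electronic energy to free energy, the second reaction's barrier in kcal/mol reads 96.8 (electronic energy), 94.2 (zero-point energy added), 93.8 (enthalpy), 94.8 (free energy, harmonic, 1 atm), 94.6 (free energy, low modes after Grimme, 1 M).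

Each arrow joins one drawn molecule to one drawn molecule, and neither drawing sheds a fragment. A move of the standard state from 1 atm to 1 M changes neither free-energy barrier: one species goes in and one saddle point comes out in each reaction. What is left of the last step once the standard state is set aside, about 0.0 in the first reaction and about -0.2 kcal/mol in the second, is the low modes' treatment after Grimme.

The two barriers lie within 1.0 kcal/mol of each other at both ends of the series, in electronic energy and in free energy (low modes after Grimme, 1 M). Zero-point energy gives -1.2, the step to enthalpy +0.3, the step to free energy -0.8 and the last step +0.1 kcal/mol to the first reaction's barrier less the second's: in sum -1.6 kcal/mol, from +0.9 kcal/mol in electronic energy to -0.7 kcal/mol in free energy (low modes after Grimme, 1 M); a plus raises the first reaction's barrier against the second's. The largest of the four parts is that of zero-point energy; among pairs of this kind (a hydrogen at the changing bonds in one reaction alone; both from one molecule to one) drawn as this one is, computed alike, in which one step leads at all, it is that step in 74 of every 100. With zero-point energy the first reaction's barrier changes by -3.8 and the second reaction's by -2.6 kcal/mol: the lower step, by 1.2 kcal/mol, is the first reaction's.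

C7-H7 sits at the aldehyde end of the three-carbon chain, on the carbon that also holds the doubly bonded oxygen. The first reaction has six modes above 2,500 cm-1 in the reactant and five at the saddle point; the second has eight and eight; in both the first count equals the number of bonds to hydrogen atoms; the first reaction has one such mode fewer at its saddle point and one bond to hydrogen that breaks, C7-H7; the second reaction has none fewer and none that breaks. Hydrogen sits on the amino groups, the hydroxyl group and the aldehyde carbon in the first reaction, and on the methyl group, the methylene, two ring carbons and the ring nitrogen in the second reaction; for those drawn hydrogens and everything else, the modes above 2,500 cm-1 move the first reaction's barrier by -4.2 and the second's by -0.4 kcal/mol: the first reaction's part is the lower by 3.8 kcal/mol; all other modes together move the first's by +0.4 and the second's by -2.2 kcal/mol. The first drawing moves a hydrogen from one carbon to its neighbour, and the second drawing keeps every hydrogen on its atom: in this pair, as in 79 of 100 of its kind, the lower zero-point step is that of the reaction with a hydrogen among the atoms whose bonds form or break; here every pair of the kind is counted, whichever step leads, and only the two zero-point steps are compared. The modes above 2,500 cm-1 are the stretches of the bonds to hydrogen; in the first reaction the hydrogen whose bond breaks has no such stretch at the saddle point, and that stretch's zero-point energy comes off the barrier; all other modes together take back 2.6 kcal/mol of the 3.8 kcal/mol that the modes above 2,500 cm-1 put between the two zero-point steps.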